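Which bonds are made and changed in the step `COC(=O)c1cccc([C:3]#[N+:6][S-:1])c1.C[CH:7]=[CH2:5]>>COC(=O)c1cccc([C:3]2=[N:6][S:1][CH2:5][C@@H:7]2C)c1`, and how high is its barrier in the calculation?

Two bonds have to be made, C3-C7 and S1-C5, and no bond breaks outright: C3-N6 goes from the triple bond drawn to a double bond, and C7-C5 drops to a single bond. The step drawn here, read from left to right, is a 1,3-dipolar cycloaddition of a nitrile sulfide to an alkene.

The first reactant, `COC(=O)c1cccc([C:3]#[N+:6][S-:1])c1`, is a benzene ring with two substituents in a meta relation. One is a methyl ester group, which carries no reacting atom. The other is the three-atom chain of C3, N6 and S1, attached to the ring through C3. N6 bears a formal positive charge and S1 a formal negative charge, and the two ends of this chain, C3 and S1, are the atoms that take up the new bonds. C3 has no hydrogen; its neighbours are the ring carbon and N6. S1 is bonded to N6 alone.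

The second reactant, `[CH2:5]=[CH:7]C`, is propene. Its double bond is C7-C5: C7 bears the methyl group and one hydrogen, and C5 is the methylene end with two hydrogens. As drawn, the methyl-bearing carbon C7 pairs with C3, and the methylene end C5 pairs with S1.

New in the product, `COC(=O)c1cccc([C:3]2=[N:6][S:1][CH2:5][C@@H:7]2C)c1`, is a neutral five-membered ring of C3, N6, S1, C5 and C7, with the formal charges gone. The aryl group stays on C3, and C7 is now a stereocentre, drawn with one configuration, that bears the methyl group and its hydrogen.

Counted from the separated molecules: electronic energies, gas phase, geometries from B3LYP-D3(BJ)/def2-SVP throughout. This step's barrier reads 5.8 kcal/mol at B3LYP-D3(BJ)/def2-SVP and 10.2 kcal/mol at ωB97M-V/def2-TZVP, a move by +4.4 kcal/mol. Over 462 steps of the class, computed alike, that change has a median of +5.1 kcal/mol; its middle eight tenths run from +4.1 kcal/mol to +6.2 kcal/mol: this step lies inside that span. Add the class's median to a barrier at B3LYP-D3(BJ)/def2-SVP: in eight of ten or more of these steps the sum lay within 1.1 kcal/mol of the barrier at ωB97M-V/def2-TZVP; on a next step of the class allow for as much. For this step the sum is 10.9 kcal/mol and the barrier at ωB97M-V/def2-TZVP 10.2 kcal/mol: 0.7 kcal/mol apart, within the allowance; without the median added the miss is 4.4 kcal/mol; this step is one of the 462 steps counted.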